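Does the alkyne in this step attach to the ring through both of its carbons at once, or through one and then the other? The step as drawn is `C[c:3]1oc(=O)[cH:2][cH:5][cH:8]1.CO[C:6]#[CH:9]>>CO[C:6]1=[CH:9][C@:3]2(C)OC(=O)[C@H:2]1[CH:5]=[CH:8]2`. As drawn, from left to right, this step is a Diels-Alder reaction of a 2-pyrone with an alkyne. Partner A is `C[c:3]1[cH:8][cH:5][cH:2]c(=O)o1`, which bears C2, C3, C5 and C8, and partner B is `[CH:9]#[C:6]OC`, which bears C6 and C9.

Two bonds form, C2-C6 and C3-C9, and they bridge the ring of partner A across C2 and C3. C2 carries a hydrogen and stands next to the carbonyl carbon, while C3 carries the methyl group and the ring oxygen. On partner B, C6 carries the methoxy group and C9 a hydrogen. Within the ring, C5-C8 rises to a double bond, while C2-C5 and C8-C3 drop to single bonds. The triple bond C6-C9 ends as a double bond.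

How long are the two forming bonds at the saddle point, and does one of them stand closer to its final length? The optimised structure has C2-C6 at 2.26 Å and C3-C9 at 2.24 Å at the transition state. The finished bonds come to a C2-C6 distance of 1.52 Å at the product end of the path and a C3-C9 distance of 1.52 Å. How much bonding has developed by then? Here, charges are IAO charges and bond orders are Wiberg bond orders in the IAO basis, at B3LYP-D3(BJ)/def2-SVP. The calculation assigns a bond order of 0.28 for C2-C6 at the transition state and a bond order of 0.32 for C3-C9. C2-C6 has made 29% of its change in bond order, and C3-C9 has made 32% of its change in bond order. Does either bond stand further on? At the transition state, C3-C9 and C2-C6 are about equally far along. Followed along the whole path, along the path C3-C9 and C2-C6 change together, and the path has a single stage. What of the position of this point between reactant and product? This is an early transition state.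

What of the other bonds that the drawing changes? The saddle point has a bond order of 1.45 for C5-C8 at the transition state, a bond order of 1.41 for C2-C5 and a bond order of 1.35 for C8-C3. The triple bond of partner B shows a bond order of 2.36 for C6-C9. The motion that crosses the saddle point appears as a single imaginary frequency of 513i cm-1. Of the stretching of the two forming bonds in the imaginary mode, C2-C6 makes up 50%.

How high is the climb to this structure? Read every energy as electronic energy at M06-2X/def2-TZVP on geometries from B3LYP-D3(BJ)/def2-SVP in the gas phase unless the sentence names something else, and every barrier as measured from the separated molecules. The calculation gives a barrier above the separated molecules, in electronic energy at M06-2X/def2-TZVP//B3LYP-D3(BJ)/def2-SVP in the gas phase that comes to 23.3 kcal/mol. What does it cost to bend each partner into shape? The electronic distortion energy of partner A at B3LYP-D3(BJ)/def2-SVP in the gas phase, 18.8 kcal/mol, is larger than that of partner B, 14.5 kcal/mol. Set against these costs is an electronic interaction energy of -14.0 kcal/mol between the two distorted partners at the transition state at B3LYP-D3(BJ)/def2-SVP in the gas phase. Where does the step end? It closes with a reaction energy of -43.1 kcal/mol between the separate, relaxed molecules of the two sides, in electronic energy at M06-2X/def2-TZVP//B3LYP-D3(BJ)/def2-SVP in the gas phase.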